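`CO[C-:9]([CH:4]=[CH2:3])[N+:2]#[C:6]C>>CO[C:9]1=[CH:4][CH2:3][C:6](C)=[N:2]1`

`C[C:6]#[N+:2][C-:9](Oc1ccccc1)[CH:4]=[CH2:3]>>C[C:6]1=[N:2][C:9](Oc2ccccc2)=[CH:4][CH2:3]1`

The two reactions drawn here belong to one class: read from left to right, each is a 1,5-electrocyclisation of a C-vinyl nitrile ylide.

The single change between the two structures is the group on C9: the methoxy member carries a methoxy group there and the phenoxy member a phenoxy group, each attached through its oxygen atom. Everything else is common to both. Each reactant is an open chain, a nitrile ylide with a vinyl group on C9: the methylene end C3 is double-bonded to C4, C4 is bonded to C9, C9 bears a formal negative charge and is bonded to N2, and N2 bears a formal positive charge and is triple-bonded to C6, which carries a methyl group. In both reactions the new bond C6-C3 forms and closes the ring, and no bond is drawn as breaking. C9-C4 rises to a double bond and C4-C3 drops to a single bond. The triple bond from nitrogen to the methyl-bearing carbon is drawn double in the product, and the formal charges are gone. C9 is no end of the new bond: C4 stands between it and C3, and N2 stands between it and C6. Each product is a neutral five-membered ring with one nitrogen atom, a cyclic imine that keeps the group on its ring carbon next to nitrogen.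

The two barriers have one kind of zero: the reactant at its lowest located minimum; each structure is optimised at B3LYP-D3(BJ)/def2-SVP, and the harmonic frequencies are computed on it at the same level; the barriers are told at B3LYP-D3(BJ)/def2-SVP, in the gas phase, all of them; no lower barrier is named where the two lie within 1.0 kcal/mol; a zero-point-corrected energy holds the electronic energy and the zero-point energy of the harmonic vibrations. The methoxy member's barrier stands at 10.1 kcal/mol and the phenoxy member's at 11.6 kcal/mol in electronic energy; the gap is 1.5 kcal/mol, and the lower barrier is the methoxy member's. The methoxy member comes to a barrier of 9.8 kcal/mol in the zero-point-corrected energy, the phenoxy member to one of 11.3 kcal/mol; the gap is 1.5 kcal/mol, and the lower barrier is the methoxy member's. The barriers move by -0.3 kcal/mol for the methoxy member and by -0.3 kcal/mol for the phenoxy member between electronic energy and the zero-point-corrected energy: taken as the phenoxy member's barrier less the methoxy member's, the gap is +1.5 kcal/mol before the change and after, no move to the tenth. For the 112 pairs counted in this class, which 98 reactions make up, the median size of a barrier's move is 0.4 kcal/mol, that of a gap's move 0.1 kcal/mol; 0.3 kcal/mol or less holds for eight of ten gaps; where the gap is called in electronic energy, in 57 pairs, the order holds in the zero-point-corrected energy in 54, turns in none and is too close to call in 3; this pair is among those counted. As for a further pair of this class, the estimate of the gap in the zero-point-corrected energy is the gap in electronic energy, to within 0.3 kcal/mol in eight cases of ten; the barriers themselves move at least twice as far: 0.4 kcal/mol in the median against 0.1 kcal/mol; the 0.3 kcal/mol comes from the spread of the gaps' moves and holds nothing of the error of the harmonic treatment. This pair's gap moves by 0.0 kcal/mol, within the 0.3 kcal/mol that eight of ten keep; the methoxy member has the lower barrier in electronic energy and in the zero-point-corrected energy alike: the order holds.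

How often such an estimate holds was counted on some computed cases of the class; for further cases it may hold less often.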